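The step `C[C:9](=O)[O:6]/[C:7](CO)=[CH:4]\C>>C[C:9](=O)[CH:4](C)[C:7](CO)=[O:6]` has one bond to make and one to break: C4-C9 forms and C9-O6 breaks. The carbonyl carbon C9 of the acetyl group thus leaves the oxygen O6 and ends up on C4, the carbon that carries the methyl group. Two further bonds change their order as drawn: C7-O6 rises to a double bond and C4-C7 drops to a single bond. C7 keeps its hydroxymethyl group throughout, and the product carries two carbonyl groups, at C7 and C9, with C4 between them. The transition state has the reacting atoms in a ring of four atoms: C4, C7, O6 and C9.

How high is the saddle point of this shift, and how far does that number differ from one level of theory to another? What does the energy of the whole step come to at each level? The saddle point and the minima on both sides of it were optimised at B3LYP-D3(BJ)/def2-SVP, and each other level named below is a single point on those geometries. What follows is electronic energy at B3LYP-D3(BJ)/def2-SVP in the gas phase wherever nothing else is named, with each barrier counted from the minimum at the reactant end of the path.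

For the climb to the saddle point, the calculation finds a 43.7 kcal/mol barrier in electronic energy above the minimum at the reactant end of the path at B3LYP-D3(BJ)/def2-SVP in the gas phase. For the step as a whole it gives a reaction energy of -5.7 kcal/mol in electronic energy between the minima at the two ends of the path at B3LYP-D3(BJ)/def2-SVP in the gas phase.

The next level keeps the basis set and leaves out the dispersion term. Its single points yield a 44.5 kcal/mol barrier in electronic energy above the minimum at the reactant end of the path at B3LYP/def2-SVP//B3LYP-D3(BJ)/def2-SVP in the gas phase. The whole step comes to a reaction energy of -5.5 kcal/mol in electronic energy between the minima at the two ends of the path at B3LYP/def2-SVP//B3LYP-D3(BJ)/def2-SVP in the gas phase. As for the dispersion term alone, at B3LYP-D3(BJ)/def2-SVP, in electronic energy, the D3(BJ) dispersion term moves the barrier, counted from the minimum at the reactant end of the path, by 0.8 kcal/mol, which counts as about the same.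

The two remaining levels share a basis set, one that differs from the basis set of the two levels so far. What do they give for this saddle point? The single points with the first of them yield a 48.6 kcal/mol barrier in electronic energy above the minimum at the reactant end of the path at M06-2X/def2-TZVP//B3LYP-D3(BJ)/def2-SVP in the gas phase. The whole step stands at a reaction energy of -4.6 kcal/mol in electronic energy between the minima at the two ends of the path at M06-2X/def2-TZVP//B3LYP-D3(BJ)/def2-SVP in the gas phase. As for the shift, going from B3LYP-D3(BJ)/def2-SVP to M06-2X/def2-TZVP//B3LYP-D3(BJ)/def2-SVP, in electronic energy in the gas phase, raises the barrier, counted from the minimum at the reactant end of the path, by 4.9 kcal/mol.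

The second of them, on the same set of geometries, yields a 46.2 kcal/mol barrier in electronic energy above the minimum at the reactant end of the path at ωB97M-V/def2-TZVP//B3LYP-D3(BJ)/def2-SVP in the gas phase. For the whole step it gives a reaction energy of -6.9 kcal/mol in electronic energy between the minima at the two ends of the path at ωB97M-V/def2-TZVP//B3LYP-D3(BJ)/def2-SVP in the gas phase. As for the shift here, going from B3LYP-D3(BJ)/def2-SVP to ωB97M-V/def2-TZVP//B3LYP-D3(BJ)/def2-SVP, in electronic energy in the gas phase, raises the barrier, counted from the minimum at the reactant end of the path, by 2.5 kcal/mol.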